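What sits on the reacting atoms has to be settled first, and the drawing settles it: `C/[N:9]=[C:2](C)/[CH:7]=[C:8](/C)[O:3][C:6](=O)C1CC1>>C[N:9](/[C:2](C)=[CH:7]\[C:8](C)=[O:3])[C:6](=O)C1CC1`. N9 carries a methyl group, and C2 carries another. C7 bears one hydrogen. C8 holds the third methyl group and O3, and C6 holds a carbonyl oxygen and a cyclopropyl ring. As drawn, from left to right, this step is a 1,5-shift of an acyl group from oxygen to nitrogen. N9-C6 forms and O3-C6 breaks. C2-C7 and C8-O3 each rise to a double bond, and N9-C2 and C7-C8 each drop to a single bond.

What might such a change cost? The forecaster reasoned that N9 would be a moderate nucleophile and C6 a moderate electrophile. The forecaster expected charge separation at the saddle point to be poorly screened with no proton relay at hand. Folding the conjugated chain should cost some conjugation as well. For the reaction energy, the forecaster argued that a ketone carbonyl and an amide would replace an enol ester alkene and an imine. The carbonyl gained at C8-O3 should be much stronger than the alkene lost. The forecaster expected the step to run clearly downhill.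

How high is the climb? The question is empty until its terms are fixed: what follows is electronic energy at ωB97M-V/def2-TZVP on geometries from B3LYP-D3(BJ)/def2-SVP in the gas phase wherever nothing else is named, with each barrier counted from the reactant at its lowest located minimum. On those terms the saddle point presents a barrier in electronic energy above the reactant at its lowest located minimum at ωB97M-V/def2-TZVP//B3LYP-D3(BJ)/def2-SVP in the gas phase that comes to 7.5 kcal/mol. The blind forecast of 27.0 kcal/mol for the barrier in electronic energy above the reactant at its lowest located minimum at ωB97M-V/def2-TZVP//B3LYP-D3(BJ)/def2-SVP in the gas phase lies 19.5 kcal/mol over the calculated value.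

Can bare electronic energy be trusted alone? What do the vibrations do to it? With zero-point energy included, the calculation has a barrier in electronic energy with zero-point energy above the reactant at its lowest located minimum at ωB97M-V/def2-TZVP//B3LYP-D3(BJ)/def2-SVP in the gas phase that comes to 7.4 kcal/mol. Enthalpy brings a barrier in enthalpy above the reactant at its lowest located minimum at ωB97M-V/def2-TZVP//B3LYP-D3(BJ)/def2-SVP in the gas phase that comes to 6.7 kcal/mol. Free energy comes next, with a barrier in free energy (harmonic, 1 atm) above the reactant at its lowest located minimum at ωB97M-V/def2-TZVP//B3LYP-D3(BJ)/def2-SVP in the gas phase that comes to 8.9 kcal/mol. Going from electronic energy to free energy (harmonic, 1 atm) at B3LYP-D3(BJ)/def2-SVP in the gas phase raises the barrier, counted from the reactant at its lowest located minimum, by 1.5 kcal/mol. Do the low modes deserve suspicion? Their separate treatment yields a barrier in free energy (low modes after Grimme, 1 atm) above the reactant at its lowest located minimum at ωB97M-V/def2-TZVP//B3LYP-D3(BJ)/def2-SVP in the gas phase that comes to 8.3 kcal/mol.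

One choice remains open in any free energy. The standard state of a free energy is the reference pressure or, for dissolved species, the reference concentration at which each species is counted. On the concentration scale, the harmonic treatment yields a barrier in free energy (harmonic, 1 M) above the reactant at its lowest located minimum at ωB97M-V/def2-TZVP//B3LYP-D3(BJ)/def2-SVP in the gas phase that comes to 8.9 kcal/mol. The low-mode treatment on that scale yields a barrier in free energy (low modes after Grimme, 1 M) above the reactant at its lowest located minimum at ωB97M-V/def2-TZVP//B3LYP-D3(BJ)/def2-SVP in the gas phase that comes to 8.3 kcal/mol.

Where else can the count start? The path itself offers a second zero, and it yields a barrier in electronic energy above the minimum at the reactant end of the path at ωB97M-V/def2-TZVP//B3LYP-D3(BJ)/def2-SVP in the gas phase that comes to 7.4 kcal/mol.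

Where does the step lead? The path ends with a -6.4 kcal/mol reaction energy in electronic energy between the minima at the two ends of the path at ωB97M-V/def2-TZVP//B3LYP-D3(BJ)/def2-SVP in the gas phase. The calculation also reports a -7.5 kcal/mol reaction energy in electronic energy between the minima at the two ends of the path at B3LYP-D3(BJ)/def2-SVP in the gas phase. The step has a -9.9 kcal/mol reaction energy in electronic energy between the separate, relaxed molecules of the two sides at ωB97M-V/def2-TZVP//B3LYP-D3(BJ)/def2-SVP in the gas phase. The blind forecast of -15.0 kcal/mol for the reaction energy in electronic energy between the separate, relaxed molecules of the two sides at ωB97M-V/def2-TZVP//B3LYP-D3(BJ)/def2-SVP in the gas phase lies 5.1 kcal/mol under the calculated value.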